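`O=[S@@:2]1[CH2:7][CH:9]=[CH:8][CH2:3][O:5]1>>O=[S:2]=[O:5].[CH2:7]=[CH:9][CH:8]=[CH2:3]`

`COc1ccc([C:9]2=[CH:8][CH2:3][O:5][S@@:2](=O)[CH2:7]2)cc1>>COc1ccc([C:9]([CH:8]=[CH2:3])=[CH2:7])cc1.O=[S:2]=[O:5]`

The two reactions shown share their class: either one, taken from left to right as drawn, is a retro-hetero-Diels-Alder loss of sulfur dioxide from a sultine to a diene.

The single change between the two structures is the group on C9: a hydrogen atom in the hydrogen member, and a 4-methoxyphenyl group, bonded through a carbon of its benzene ring, in the 4-methoxyphenyl member. The methoxy group of that member stands on the benzene ring para to the carbon bonded to C9. On the left-hand side of each reaction stands one molecule, a six-membered ring made up of S2, C7, C9, C8, C3 and O5 in that sequence. S2 is bonded to C7 and O5 and carries a second oxygen, doubly bonded, and the ring double bond lies between C9 and C8. On the right-hand side stand two molecules: sulfur dioxide, built from S2, O5 and the second oxygen, and an open-chain diene with the carbon chain C7, C9, C8, C3. In both reactions C7-S2 and C3-O5 are gone, and the ring with them. C7-C9, C8-C3 and O5-S2 each rise to a double bond, and C9-C8 drops to a single bond. On the left-hand side the changed group sits on C9, an atom of the ring double bond, next to C7, which is bonded to S2 there. On the right-hand side it sits on the same atom, an inner carbon of the diene, between C7 and C8.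

The same structures, those optimised in the gas phase, are used in both media; only the medium changes; the reaction energies stay electronic and at B3LYP-D3(BJ)/def2-SVP; a reaction energy is, for both members, the difference between the separate, relaxed molecules of the two sides, left-hand side subtracted from right-hand side; reaction energies are ranked with their signs, the more negative being the lower, and not ranked at 1.0 kcal/mol or less apart.

In the gas phase the reaction energy of the hydrogen member is 14.4 kcal/mol and that of the 4-methoxyphenyl member 16.7 kcal/mol; the difference comes to 2.3 kcal/mol, and the lower value belongs to the hydrogen member.

In a conductor-like polarizable continuum model of acetonitrile the hydrogen member shows a reaction energy of 15.5 kcal/mol, the 4-methoxyphenyl member one of 18.2 kcal/mol; the hydrogen member's reaction energy is the lower of the two, by 2.7 kcal/mol.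

The difference, the 4-methoxyphenyl member's reaction energy less the hydrogen member's, is what a formal exchange would cost or give: the 4-methoxyphenyl member's reaction forwards together with the hydrogen member's backwards.

The shifts from the gas phase to the conductor-like model of acetonitrile are +1.1 kcal/mol (the hydrogen member) and +1.5 kcal/mol (the 4-methoxyphenyl member): the difference goes from +2.3 kcal/mol to +2.7 kcal/mol, a change of 0.4 kcal/mol.

From 221 reactions of this class 240 pairs were formed and counted: by size, reaction energies shift by 0.6 kcal/mol in the median and differences change by 0.3 kcal/mol; eight in ten differences change by no more than 0.7 kcal/mol; ranking is possible in the gas phase for 132 pairs: in the conductor-like model of acetonitrile the ranking comes out the same in 120, opposite in none, too close to call in 12; that count includes this pair.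

Given a further pair from this class, the difference in the gas phase is kept as the estimate in the conductor-like model of acetonitrile, with 0.7 kcal/mol either way covering eight cases out of ten; in 120 of the 132 ranked pairs the lower member stays the same; single reaction energies are shifted at least twice as much, 0.6 kcal/mol against 0.3 kcal/mol in the median; the accuracy of the continuum model is not what these counts test.

Carried over unchanged, this pair's difference would be off by 0.4 kcal/mol, within the 0.7 kcal/mol allowed; the ranking is the same both times: the hydrogen member lies lower in the gas phase and in the conductor-like model of acetonitrile.

How often such an estimate holds was counted on some computed cases of the class; for further cases it may hold less often.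

A basis as small as def2-SVP describes oxidised sulfur poorly. With the geometries unchanged, a better level, ωB97M-V/def2-TZVP, gives gas-phase reaction energies of +8.8 kcal/mol for the hydrogen member and +10.1 kcal/mol for the 4-methoxyphenyl member.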